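Two bonds have to be made in `O=C1CC[N+:9](=[CH2:3])[N-:7]1.C[C:1]#[C:2]c1ccccc1Cl>>C[C:1]1=[C:2](c2ccccc2Cl)[CH2:3][N:9]2CCC(=O)[N:7]21`: C3-C2 and N7-C1. No bond is broken outright, yet two bonds change their drawn order in the same step: C3-N9 drops to a single bond, and C2-C1, triple on the left, stands double on the right. The first molecule on the left is a five-membered ring holding two adjacent nitrogens, a carbonyl group and two methylene groups. N9 carries the formal positive charge and a double bond to the exocyclic methylene carbon C3; N7, joined to N9 and to the carbonyl carbon, carries the formal negative charge. C3, N9 and N7 make a chain of three atoms, and its two ends, C3 and N7, are the atoms that take up the new bonds. The second molecule is an alkyne: C1 bears a methyl group, and C2 bears a phenyl ring with a chlorine ortho to the triple bond. The product as drawn holds two five-membered rings that share a nitrogen-nitrogen bond. N9 and N7 are neutral there. The carbonyl group, the methyl group and the aryl ring keep their bonds as drawn. The step drawn here, read from left to right, is a 1,3-dipolar cycloaddition of an azomethine imine to an alkyne.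

Following the path calls for a convention on energy. The setting, unless another is named: electronic energy, B3LYP-D3(BJ)/def2-SVP, the gas phase, with a barrier measured from the complex of the two partners. For the bonds, the charges are IAO charges and the bond orders are of Wiberg's kind, in the IAO basis. The pairs to watch are C3 with C2 and N7 with C1. 3% of the way along the stretch of the path in which the bonds change, the electronic energy at B3LYP-D3(BJ)/def2-SVP in the gas phase lies 9.1 kcal/mol above the complex of the two partners; C3-C2 measures 2.68 Å (bond order 0.06), N7-C1 measures 2.59 Å (0.06). Where does the transition state lie? The transition state lies at 38% of the stretch of the path in which the bonds change. How high is the transition state? The calculation gives a barrier of 15.8 kcal/mol at B3LYP-D3(BJ)/def2-SVP in the gas phase, in electronic energy, above the complex of the two partners, beside a barrier of 18.1 kcal/mol at ωB97M-V/def2-TZVP//B3LYP-D3(BJ)/def2-SVP in the gas phase, in electronic energy, above the complex of the two partners. How far have the bond changes come at that point? Judged by how far the bond changes have come at the transition state, 29% on average (under 40% early, over 60% late), the transition state is early; the per cent of the stretch says where it lies on the way, which is another measure. The atoms to read next are again C3, C2, N7 and C1. 50% of the way along the stretch of the path in which the bonds change, the electronic energy at B3LYP-D3(BJ)/def2-SVP in the gas phase lies 13.6 kcal/mol above the complex of the two partners; C3-C2 measures 2.01 Å (bond order 0.52), N7-C1 measures 2.12 Å (0.42). The point at 50% of that stretch is not the path's end: its energy stands 60.6 kcal/mol above the minimum at the product end of the path. The step carries a -47.0 kcal/mol reaction energy at B3LYP-D3(BJ)/def2-SVP in the gas phase, in electronic energy, between the minima at the two ends of the path.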